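The cyano member: `N#C[C@H:4]1[CH2:3][C:7](C(F)(F)F)=[N:5]1>>N#C/[CH:4]=[N:5]\[C:7](C(F)(F)F)=[CH2:3]`. The methoxy member: `CO[C@@H:4]1[CH2:3][C:7](C(F)(F)F)=[N:5]1>>CO/[CH:4]=[N:5]\[C:7](C(F)(F)F)=[CH2:3]`. The two reactions shown share their class: either one, taken from left to right as drawn, is a four-electron ring opening of a 1-azetine.

Both members share one skeleton. On the left-hand side of each stands a four-membered ring of three carbon atoms and one nitrogen atom. Around this ring stand C3, a methylene carbon; C4, which bears a hydrogen and the group that varies; N5; and C7, which carries a trifluoromethyl group and is drawn double-bonded to N5. On the right-hand side of each stands an open chain, with C3 as a terminal methylene joined to C7, C7 joined to N5, and N5 joined to C4. C3-C4 breaks, and the ring is gone with it. C3-C7 rises to a double bond. N5-C4 rises to a double bond. C7-N5 drops to a single bond. The one group that is changed is the substituent on C4: the cyano member has a cyano group there, attached through its carbon atom, and the methoxy member has a methoxy group, attached through its oxygen atom. On both sides the group sits directly on C4, an atom whose bonds change: a ring atom on the left-hand side, the chain end opposite C3 on the right-hand side.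

The reaction energies compared are electronic ones, from the single level B3LYP-D3(BJ)/def2-SVP; right-hand side less left-hand side, taken between the reactant and the product, each at its lowest located minimum: that is either member's reaction energy; lower means further towards the negative; at 1.0 kcal/mol or less apart, two reaction energies are too close to call; the four numbers rest on the structures optimised in the gas phase. In the gas phase, -7.4 kcal/mol is computed as the reaction energy of the cyano member, -15.2 kcal/mol as that of the methoxy member: a difference of 7.8 kcal/mol, and the methoxy member lies lower. For the reaction energy in a conductor-like polarizable continuum model of acetonitrile the calculation returns -4.9 kcal/mol for the cyano member and -14.4 kcal/mol for the methoxy member; the two differ by 9.5 kcal/mol, with the methoxy member the lower. On paper, the methoxy member's reaction forwards and the cyano member's backwards add up to an exchange, whose energy is the methoxy member's reaction energy less the cyano member's. The shifts from the gas phase to the conductor-like model of acetonitrile are +2.5 kcal/mol (the cyano member) and +0.8 kcal/mol (the methoxy member); the difference between the two changes by 1.7 kcal/mol, from -7.8 kcal/mol to -9.5 kcal/mol. For 313 pairs from 264 reactions of the class, by size, reaction energies shift by 0.9 kcal/mol in the median and differences change by 0.4 kcal/mol; eight in ten differences change by no more than 0.8 kcal/mol; a lower member is named in the gas phase in 232 pairs; in the conductor-like model of acetonitrile that member stays lower in 218, gives way in none, and the call is too close in 14; that count includes this pair. For one more pair from the class, no correction is applied: the difference in the gas phase is taken over in the conductor-like model of acetonitrile, and eight times out of ten that misses by 0.8 kcal/mol or less; of the 232 ranked pairs the ranking survives in 218; the 0.4 kcal/mol of a difference compares with 0.9 kcal/mol for a reaction energy on its own: at least double; the 0.8 kcal/mol reflects how the differences scatter, not how accurate the continuum model is. In this pair the difference changes by 1.7 kcal/mol, outside the rule's 0.8 kcal/mol; the ranking is the same both times: the methoxy member lies lower in the gas phase and in the conductor-like model of acetonitrile.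

How often such an estimate holds was counted on some computed cases of the class; for further cases it may hold less often.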